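Student: How high is the barrier of this rearrangement, and what does that number depend on?

Tutor: Start with the drawn reactant, `[CH2:8]=[C:6](Cl)[CH2:3][O:1][C:4](=[CH2:2])OC`. C4 carries a methoxy group, the oxygen O1 and a double bond to the methylene C2. O1 is tied to the methylene C3, and C3 sits next to C6, which bears a chlorine and a double bond to C8. On the way to `[CH2:3]=[C:6](Cl)[CH2:8][CH2:2][C:4](=[O:1])OC`, C2-C8 forms and O1-C3 breaks. C4-O1 rises to a double bond, and so does C3-C6. C2-C4 drops to a single bond, and so does C6-C8. The reacting atoms make a ring of six at the transition state, in the chair shape.

The forecaster reasoned that the methoxy group on C4 would feed electron density into the growing carbonyl and would steady a partial positive character at C4. It thought that the chlorine on C6 should matter only slightly and mildly in the helpful direction. The forecaster concluded that the barrier would lie somewhat below that of the unsubstituted allyl vinyl ether. For the reaction energy, the forecaster argued that an ester carbonyl and a new carbon-carbon single bond would repay the enol ether double bond and the carbon-oxygen single bond given up. It expected the methoxy oxygen to stabilise that carbonyl further, so that the step should be strongly downhill.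

A convention is needed now: the level is ωB97M-V/def2-TZVP//B3LYP-D3(BJ)/def2-SVP in the gas phase and the energies are given in electronic energy, unless something else is named; a barrier is counted from the reactant at its lowest located minimum. For this saddle point the calculation gives a 25.4 kcal/mol barrier in electronic energy above the reactant at its lowest located minimum at ωB97M-V/def2-TZVP//B3LYP-D3(BJ)/def2-SVP in the gas phase. The blind forecast of 24.0 kcal/mol for the barrier in electronic energy above the reactant at its lowest located minimum at ωB97M-V/def2-TZVP//B3LYP-D3(BJ)/def2-SVP in the gas phase came out 1.4 kcal/mol too low, which counts as a hit. On the energy of the whole step, the blind forecast of -27.0 kcal/mol for the reaction energy in electronic energy between the separate, relaxed molecules of the two sides at ωB97M-V/def2-TZVP//B3LYP-D3(BJ)/def2-SVP in the gas phase came out 10.6 kcal/mol too high.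

The starting point of the count can be another one. Counting from the end of the path itself yields a 21.5 kcal/mol barrier in electronic energy above the minimum at the reactant end of the path at ωB97M-V/def2-TZVP//B3LYP-D3(BJ)/def2-SVP in the gas phase.

Next, the level of theory: keeping the structures of the saddle point and of the minima on both sides as B3LYP-D3(BJ)/def2-SVP gave them, the barrier in electronic energy above the reactant at its lowest located minimum in the gas phase is 21.3 kcal/mol at B3LYP-D3(BJ)/def2-SVP, 21.1 kcal/mol at B3LYP/6-31G(d), 25.3 kcal/mol at M06-2X/6-31G(d), 25.7 kcal/mol at ωB97X-D/def2-TZVP and 25.4 kcal/mol at ωB97M-V/def2-TZVP. As shifts against the level of the geometry, set against B3LYP-D3(BJ)/def2-SVP, M06-2X/6-31G(d)//B3LYP-D3(BJ)/def2-SVP raises the barrier, counted from the reactant at its lowest located minimum, by 3.9 kcal/mol, both in electronic energy in the gas phase. Likewise, set against B3LYP-D3(BJ)/def2-SVP, ωB97X-D/def2-TZVP//B3LYP-D3(BJ)/def2-SVP raises the barrier, counted from the reactant at its lowest located minimum, by 4.4 kcal/mol, both in electronic energy in the gas phase.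

The medium comes at the end. For toluene, going from the gas phase to the SMD (solvation model based on density) continuum model of toluene at B3LYP-D3(BJ)/def2-SVP, in electronic energy, moves the barrier, counted from the reactant at its lowest located minimum, by 0.7 kcal/mol, which counts as about the same. For acetonitrile, going from the gas phase to the SMD (solvation model based on density) continuum model of acetonitrile at B3LYP-D3(BJ)/def2-SVP, in electronic energy, lowers the barrier, counted from the reactant at its lowest located minimum, by 1.2 kcal/mol.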